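`CC(C)[C:4]1=[C:8](C)[C@@H:2]2CC[C@H:5]1[C:7]2=[O:3]>>CC(C)[C:4]1=[CH:5]CC[CH:2]=[C:8]1C.[C-:7]#[O+:3]`

`C[C:8]1=[C:4](c2cccc(F)c2)[C@@H:5]2CC[C@H:2]1[C:7]2=[O:3]>>C[C:8]1=[CH:2]CC[CH:5]=[C:4]1c1cccc(F)c1.[C-:7]#[O+:3]`

The two reactions drawn here belong to one class: read from left to right, each is a cheletropic loss of carbon monoxide from a cyclic ketone to a diene.

What stays the same in both: the skeleton and the bonds that change. The isopropyl member and the 3-fluorophenyl member each start from a bicyclic ketone, a six-membered carbon ring spanned by a one-carbon carbonyl bridge. The labelled atoms have the same roles in each: C7 is the carbonyl carbon, double-bonded to O3 and joined to the two bridgehead carbons C2 and C5. C2 and C5 are linked one way by two methylene groups and the other way through the ring double bond C4-C8, with C8 bonded to C2 and C4 bonded to C5. C8 carries a methyl group in both members.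

Two bonds break, C5-C7 and C2-C7, and none forms. In the same step C5-C4 rises to a double bond, C8-C2 rises to a double bond, C4-C8 drops to a single bond, and C7-O3 rises to the triple bond of carbon monoxide.

The one change is the group on C4: isopropyl in one member, 3-fluorophenyl in the other, with its fluorine meta to the aryl carbon bonded to C4. C4 belongs to two bonds whose order changes, C5-C4 and C4-C8, has no breaking bond of its own, and stands next to C5, one end of the breaking C5-C7 bond. The products are carbon monoxide and a six-membered ring diene with the methyl group on C8 and the varied group on C4, C4-C8 being the single bond between its two double bonds.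

The numbers compared are electronic energies in the gas phase; a barrier means, for both members, the height above the reactant at its lowest located minimum; no structure is optimised anew for either level: the geometries are those of B3LYP-D3(BJ)/def2-SVP; no lower barrier is named where the two lie within 1.0 kcal/mol.

The isopropyl member comes to a barrier of 36.8 kcal/mol at B3LYP-D3(BJ)/def2-SVP, the 3-fluorophenyl member to one of 36.5 kcal/mol: the two lie 0.3 kcal/mol apart, too close to call.

For the isopropyl member the barrier at ωB97M-V/def2-TZVP is 40.5 kcal/mol, for the 3-fluorophenyl member it is 39.3 kcal/mol: the 3-fluorophenyl member has the lower barrier, by 1.2 kcal/mol.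

Set against B3LYP-D3(BJ)/def2-SVP, ωB97M-V/def2-TZVP moves the isopropyl member's barrier by +3.7 kcal/mol and the 3-fluorophenyl member's by +2.8 kcal/mol; the gap between the two, counted as the 3-fluorophenyl member's barrier less the isopropyl member's, changes from -0.3 kcal/mol to -1.2 kcal/mol, by 0.9 kcal/mol.

For the 320 pairs counted in this class, which 264 reactions make up, a single barrier moves by a median of 2.5 kcal/mol, the gap of a pair by a median of 0.4 kcal/mol, signs left aside; eight of ten gaps stay within 0.8 kcal/mol; the order that is called at B3LYP-D3(BJ)/def2-SVP, in 131 pairs, stands at ωB97M-V/def2-TZVP in 107, is turned round in none and is too close to call in 24; this pair is one of those counted.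

For a further pair of this class, take the gap at B3LYP-D3(BJ)/def2-SVP as the estimate of the gap at ωB97M-V/def2-TZVP, usually to within 0.8 kcal/mol; the barriers themselves move at least twice as far: 2.5 kcal/mol in the median against 0.4 kcal/mol; these numbers are on the change of level alone, not on how true either level is.

With 0.9 kcal/mol, the move of this pair's gap lies beyond the allowance of 0.8 kcal/mol; the order of the two is too close to call at B3LYP-D3(BJ)/def2-SVP and called at ωB97M-V/def2-TZVP, with the 3-fluorophenyl member the lower.

How often such an estimate holds was counted on some computed cases of the class; for further cases it may hold less often.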